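`COC(=O)[CH2:3][C:1]1([S@@:4](C)=[O:7])CCCC1`

C1 of the reactant is a member of a five-membered carbon ring and bears the sulfur S4, and the neighbouring C3 bears the methyl ester group: `COC(=O)[CH2:3][C:1]1([S@@:4](C)=[O:7])CCCC1>>COC(=O)[CH:3]=[C:1]1CCCC1.C[S:4][OH:7]`. The step drawn here, read from left to right, is a sulfoxide syn elimination. The four bonds of C1 run to two ring carbons, to C3 and to S4. In `COC(=O)[CH2:3][C:1]1([S@@:4](C)=[O:7])CCCC1`, C3 is a methylene carbon whose two hydrogens include H3. S4 bears a methyl group and the oxygen O7, drawn with a double bond, and is a stereocentre as drawn. H3 passes from C3 to O7: H3-C3 breaks and H3-O7 forms. C1-S4 breaks in the same step, and C3-C1 rises to a double bond. One product, `COC(=O)[CH:3]=[C:1]1CCCC1`, is the methyl ester with that double bond joining C3 to the ring, and C3 now holds one hydrogen. The other, `C[S:4][OH:7]`, has S4 singly bonded to the methyl group and to O7, and O7 carries the former H3. The level is B3LYP-D3(BJ)/def2-SVP throughout, and the kind of energy is electronic; nothing was optimised in a solvent model: the gas-phase geometries are kept, and the energy in such a model is computed on them as they are; each barrier stands above the reactant at its lowest located minimum. For this step a barrier of 20.2 kcal/mol in a conductor-like polarizable continuum model of acetonitrile stands beside one of 19.9 kcal/mol in the SMD (solvation model based on density) continuum model of acetonitrile, and the shift is -0.3 kcal/mol. Among the steps counted for the class, 96 in all, the median of the shifts is -0.8 kcal/mol, and -1.0 kcal/mol to -0.4 kcal/mol is the span of eight in ten; this step belongs to those counted and lies above that span. Should a further step of the class come up, take 0.8 kcal/mol off its barrier in the conductor-like model of acetonitrile to estimate the one in the SMD model of acetonitrile, plus or minus 0.4 kcal/mol (so far does the span reach from its median); the margin is as wide as the shift scatters in the class and says nothing of a model's accuracy. On the present step 20.2 kcal/mol less 0.8 kcal/mol comes out at 19.4 kcal/mol, while the SMD model of acetonitrile gives 19.9 kcal/mol, a distance of 0.5 kcal/mol, outside the margin; with nothing taken off the gap would be 0.3 kcal/mol: on this step the rule does worse than leaving the barrier as it is. On the same geometries the more reliable ωB97M-V/def2-TZVP puts this step's gas-phase barrier 10.1 kcal/mol higher than B3LYP-D3(BJ)/def2-SVP does.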